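Each reacting atom of `CC(=O)[N-:8][N+:5](C)=[CH2:9].Fc1cccc([C:6]#[CH:2])c1>>CC(=O)[N:8]1[N:5](C)[CH2:9][C:6](c2cccc(F)c2)=[CH:2]1` carries something that can be read off the drawing. C9 is a methylene end, double-bonded to N5. N5 bears a methyl group and the formal positive charge. N8 bears the formal negative charge and an acetyl group. On the alkyne, C6 carries the fluorinated aryl ring and C2 carries a hydrogen. As drawn, from left to right, this step is a 1,3-dipolar cycloaddition of an azomethine imine to an alkyne. C9-C6 and N8-C2 form in this step, and C9-N5 drops to a single bond. The product holds a five-membered ring.

From the structures one would expect the acetyl group to tame the dipole. The forecaster reasoned that the carbonyl delocalises the negative charge of N8. The barrier should then sit in the middle of the usual range for additions to alkynes, somewhat above that of very reactive dipoles. The forecaster reasoned that one alkyne pi bond and the carbon-nitrogen pi bond become two sigma bonds, and that an alkene and an amide are kept. The step should therefore be strongly exothermic, tempered a little by the lost stabilisation of the dipole and by the cost of the new ring.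

The height of the saddle point is the next question, and it can be quoted in several ways. Energies are given in electronic energy at ωB97M-V/def2-TZVP//B3LYP-D3(BJ)/def2-SVP in the gas phase and a barrier is counted from the separated molecules, unless something else is named. For this step the calculation gives a 12.6 kcal/mol barrier in electronic energy above the separated molecules at ωB97M-V/def2-TZVP//B3LYP-D3(BJ)/def2-SVP in the gas phase. The blind forecast of 16.0 kcal/mol for the barrier in electronic energy above the separated molecules at ωB97M-V/def2-TZVP//B3LYP-D3(BJ)/def2-SVP in the gas phase lies 3.4 kcal/mol over the calculated value.

The same structures can be carried through other levels. Level after level on the same structures (the saddle point and the minima on both sides, from B3LYP-D3(BJ)/def2-SVP), the barrier in electronic energy above the separated molecules in the gas phase reads 7.6 kcal/mol at B3LYP-D3(BJ)/def2-SVP, 13.2 kcal/mol at M06-2X/def2-TZVP, 12.5 kcal/mol at ωB97X-D/6-311+G(d,p), 13.7 kcal/mol at ωB97X-D/def2-TZVP and 12.6 kcal/mol at ωB97M-V/def2-TZVP. Set against the geometry's own level, from B3LYP-D3(BJ)/def2-SVP to M06-2X/def2-TZVP//B3LYP-D3(BJ)/def2-SVP the barrier, counted from the separated molecules, rises by 5.6 kcal/mol; both barriers are in electronic energy in the gas phase. Likewise, from B3LYP-D3(BJ)/def2-SVP to ωB97X-D/6-311+G(d,p)//B3LYP-D3(BJ)/def2-SVP the barrier, counted from the separated molecules, rises by 4.9 kcal/mol; both barriers are in electronic energy in the gas phase. In the same way, from B3LYP-D3(BJ)/def2-SVP to ωB97X-D/def2-TZVP//B3LYP-D3(BJ)/def2-SVP the barrier, counted from the separated molecules, rises by 6.1 kcal/mol; both barriers are in electronic energy in the gas phase.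

Two continuum treatments of two solvents come last. Acetonitrile is taken up here. At B3LYP-D3(BJ)/def2-SVP, in electronic energy, a conductor-like polarizable continuum model of acetonitrile in place of the gas phase raises the barrier, counted from the separated molecules, by 2.5 kcal/mol. At B3LYP-D3(BJ)/def2-SVP, in electronic energy, the SMD (solvation model based on density) continuum model of acetonitrile in place of the gas phase raises the barrier, counted from the separated molecules, by 1.8 kcal/mol. Toluene is the second solvent. At B3LYP-D3(BJ)/def2-SVP, in electronic energy, a conductor-like polarizable continuum model of toluene in place of the gas phase raises the barrier, counted from the separated molecules, by 1.4 kcal/mol. At B3LYP-D3(BJ)/def2-SVP, in electronic energy, the SMD (solvation model based on density) continuum model of toluene in place of the gas phase moves the barrier, counted from the separated molecules, by 0.8 kcal/mol: the two values count as about the same.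

The path ends in the ring. The calculation yields a reaction energy of -60.9 kcal/mol in electronic energy between the minima at the two ends of the path at ωB97M-V/def2-TZVP//B3LYP-D3(BJ)/def2-SVP in the gas phase. The geometry's own level has a reaction energy of -62.0 kcal/mol in electronic energy between the minima at the two ends of the path at B3LYP-D3(BJ)/def2-SVP in the gas phase. The full separation brings a reaction energy of -64.3 kcal/mol in electronic energy between the separate, relaxed molecules of the two sides at ωB97M-V/def2-TZVP//B3LYP-D3(BJ)/def2-SVP in the gas phase. The blind forecast of -50.0 kcal/mol for the reaction energy in electronic energy between the separate, relaxed molecules of the two sides at ωB97M-V/def2-TZVP//B3LYP-D3(BJ)/def2-SVP in the gas phase lies 14.3 kcal/mol over the calculated value.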